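Notes for later, on one step: `C[C:6]1(C)[CH:3]=[CH:4][C:7](C2CC2)=[CH:8][S:5]1>>C[C:6](C)=[CH:3]/[CH:4]=[C:7](/C1CC1)[CH:8]=[S:5]`.

The forecaster reasoned that the two methyl groups on C6 would matter. It reasoned that they would make C6 the tertiary end of the breaking bond. The forecaster thought positive character on C6 would be stabilised by them as the bond stretched. It expected some relief in the barrier from that.

The step drawn here, read from left to right, is a six-electron ring opening of a 2H-thiopyran, in which the bond from sulfur to the saturated ring carbon breaks, to an open-chain thiocarbonyl compound with a cis middle double bond.

Reading the drawing before going on: the ring runs S5, C6, C3, C4, C7, C8 and back to sulfur. Sulfur sits between C6 and C8. C6 carries the two methyl groups and C7 carries the cyclopropyl group. S5-C6 breaks. S5-C8, C6-C3 and C4-C7 each rise to a double bond, and C3-C4 and C7-C8 each drop to a single bond.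

The forecaster expected the cyclopropyl group on C7 to shift the barrier by a small amount. The forecaster assumed that the open chain with its carbon-sulfur double bond would lie above the ring in energy. It reasoned that this cost would raise the barrier a little and would pull the transition state toward the product side. The forecaster concluded that the saddle point would still be central. It expected S5-C6 at that point to be clearly beyond a normal single bond and clearly short of full separation. The forecaster expected a barrier set by the sulfur terminus, with the methyl help and the cost of the open chain as small corrections.

Now the calculation, starting with the bond that breaks. The optimised ring has an S5-C6 distance of 1.86 Å at the reactant end of the path. The saddle point has an S5-C6 distance of 2.62 Å at the transition state. For that distance, the forecast of 2.32 Å for S5-C6 is 0.30 Å shorter than the calculated value. The same geometry carries a single imaginary frequency of 267i cm-1.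

Next comes the energy of the step. Unless something else is named, an energy here is an electronic energy at B3LYP-D3(BJ)/def2-SVP in the gas phase, and a barrier is counted from the minimum at the reactant end of the path. Crossing the saddle point costs a 24.4 kcal/mol barrier in electronic energy above the minimum at the reactant end of the path at B3LYP-D3(BJ)/def2-SVP in the gas phase. The blind forecast of 30.0 kcal/mol for the barrier in electronic energy above the minimum at the reactant end of the path at B3LYP-D3(BJ)/def2-SVP in the gas phase lies 5.6 kcal/mol over the calculated value. Between the ring and the open chain lies a 19.6 kcal/mol reaction energy in electronic energy between the minima at the two ends of the path at B3LYP-D3(BJ)/def2-SVP in the gas phase.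

That leaves the look of the saddle point, and for this I need the electronic picture. The charges are IAO charges and the bond orders are of Wiberg's kind, in the IAO basis. Along the path the bonds change in one stage. Sulfur holds 0.16 e on S5 at the reactant end of the path, then -0.07 e on S5 at the transition state. The breaking bond stands at a bond order of 0.28 for S5-C6. Three other ring bonds stand at a bond order of 1.55 for S5-C8, a bond order of 1.46 for C6-C3 and a bond order of 1.40 for C4-C7. The remaining two ring bonds show a bond order of 1.37 for C3-C4 and a bond order of 1.34 for C7-C8. Back on the breaking bond, S5-C6 has covered 73% of the way to its product bond order. The blind forecast that the transition state would be central does not hold: the saddle point is late. With the geometries unchanged, a better level, ωB97M-V/def2-TZVP, gives this step a barrier of 32.8 kcal/mol and a reaction energy of +25.8 kcal/mol.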